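`Fc1ccccc1[C:7](=[S:2])[O:3][c:5]1ccccc1`

The bonds at stake are C5-S2 and C5-O3 in `Fc1ccccc1[C:7](=[S:2])[O:3][c:5]1ccccc1>>Fc1ccccc1[C:7]([S:2][c:5]1ccccc1)=[O:3]`. C5-S2 forms and C5-O3 breaks, so the phenyl ring that starts out on O3 ends up on S2. C7 keeps its fluorinated ring and stays bonded to both O3 and S2. In the same step, O3-C7 rises to a double bond and C7-S2 drops to a single bond. As drawn, from left to right, this step is a 1,3 shift of an aryl group from oxygen to sulfur in O-aryl thiono compounds.

Anyone planning to run this wants one number: how high is the climb? Yet one saddle point carries several honest numbers. Which kind of energy is being quoted? Does the figure move when the method changes? And does the surrounding medium touch it?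

What follows is electronic energy at ωB97M-V/def2-TZVP on geometries from B3LYP-D3(BJ)/def2-SVP in the gas phase, with each barrier counted from the reactant at its lowest located minimum, wherever nothing else is named. On that footing, the calculation puts the step at a 42.5 kcal/mol barrier above the reactant at its lowest located minimum, in electronic energy at ωB97M-V/def2-TZVP//B3LYP-D3(BJ)/def2-SVP in the gas phase.

That figure leaves vibrations out. Zero-point energy is the vibrational energy that a molecule keeps even at absolute zero. Counting it in, the saddle point stands at a 40.9 kcal/mol barrier above the reactant at its lowest located minimum, in electronic energy with zero-point energy at ωB97M-V/def2-TZVP//B3LYP-D3(BJ)/def2-SVP in the gas phase.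

Enthalpy comes next, and here the step shows a 40.7 kcal/mol barrier above the reactant at its lowest located minimum, in enthalpy at ωB97M-V/def2-TZVP//B3LYP-D3(BJ)/def2-SVP in the gas phase.

The number I reach for when planning a reaction is a 42.1 kcal/mol barrier above the reactant at its lowest located minimum, in free energy (harmonic, 1 atm) at ωB97M-V/def2-TZVP//B3LYP-D3(BJ)/def2-SVP in the gas phase.

The low modes get their own treatment in the next figure, a 41.3 kcal/mol barrier above the reactant at its lowest located minimum, in free energy (low modes after Grimme, 1 atm) at ωB97M-V/def2-TZVP//B3LYP-D3(BJ)/def2-SVP in the gas phase.

The standard state is the remaining switch, and with it the same treatment gives a 41.3 kcal/mol barrier above the reactant at its lowest located minimum, in free energy (low modes after Grimme, 1 M) at ωB97M-V/def2-TZVP//B3LYP-D3(BJ)/def2-SVP in the gas phase.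

Now the method, with the geometries left alone. On the geometries optimised at B3LYP-D3(BJ)/def2-SVP, the saddle point's and those of the minima on both sides, the barrier in electronic energy above the reactant at its lowest located minimum in the gas phase comes to 40.6 kcal/mol at B3LYP-D3(BJ)/def2-SVP, 39.8 kcal/mol at B3LYP-D3(BJ)/6-31G(d), 45.1 kcal/mol at ωB97X-D/def2-SVP, 43.1 kcal/mol at ωB97X-D/def2-TZVP and 42.5 kcal/mol at ωB97M-V/def2-TZVP. Each of these can be set against the method that made the geometries. Taking one pair, set against B3LYP-D3(BJ)/def2-SVP, ωB97X-D/def2-TZVP//B3LYP-D3(BJ)/def2-SVP raises the barrier, counted from the reactant at its lowest located minimum, by 2.5 kcal/mol; both barriers are in electronic energy in the gas phase.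

Two solvents remain to try. For the one, going from the gas phase to the SMD (solvation model based on density) continuum model of acetonitrile at B3LYP-D3(BJ)/def2-SVP, in electronic energy, moves the barrier, counted from the reactant at its lowest located minimum, by 0.2 kcal/mol: the two values count as about the same. For the other, going from the gas phase to the SMD (solvation model based on density) continuum model of toluene at B3LYP-D3(BJ)/def2-SVP, in electronic energy, moves the barrier, counted from the reactant at its lowest located minimum, by 0.1 kcal/mol: the two values count as about the same.

That leaves the question of where the step leads. The path closes with a reaction energy of -11.6 kcal/mol between the minima at the two ends of the path, in electronic energy at B3LYP-D3(BJ)/def2-SVP in the gas phase. The step ends with a reaction energy of -13.1 kcal/mol between the minima at the two ends of the path, in electronic energy at ωB97M-V/def2-TZVP//B3LYP-D3(BJ)/def2-SVP in the gas phase.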